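`C[O:3][C@H:5](N)[C@H:1]1N[CH2:7]1`

What barrier does the calculation give for making C5-C7 and C1-O3 and breaking C1-C7 and C5-O3 in `C[O:3][C@H:5](N)[C@H:1]1N[CH2:7]1>>C[O:3][C@H:1]1N[CH2:7][C@H:5]1N`, and where does that barrier stand among the steps of its class?

The class of this step gathers steps that start from one molecule, drawn from two public data sets and recomputed alike, in each of which, as here, a carbon-carbon bond forms, a carbon-oxygen bond forms, a carbon-carbon bond breaks and a carbon-oxygen bond breaks. In the steps of one class the same bonds change and the same ones share an atom; the members have at most 10 non-hydrogen atoms.

The reactant is an aziridine: C1, C7 and a nitrogen bearing one hydrogen make up a three-membered ring. C7 is the methylene carbon of that ring, and C1 is a ring carbon with one hydrogen. Outside the ring, C1 carries C5, a carbon with one hydrogen of its own, an amino group and O3, the oxygen of a methoxy group. Both C1 and C5 are drawn as stereocentres. C1-C7 breaks, and the three-membered ring opens at that bond. C5-C7 forms, and the methylene carbon is now attached to C5 in place of C1. C5-O3 breaks and C1-O3 forms, and the methoxy group passes from C5 to C1. At the saddle point the reacting atoms C1, C7, C5 and O3 form a ring of four atoms. The product is an azetidine, with a new four-membered ring of C1, the nitrogen, C7 and C5; C1 now bears the methoxy group and the ring nitrogen, and C5 bears the amino group.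

Geometries from B3LYP-D3(BJ)/def2-SVP; on them electronic energies in the gas phase, barriers from the minimum at the reactant end of the path. Between B3LYP/def2-SVP and B3LYP-D3(BJ)/def2-SVP this step's barrier moves by -0.4 kcal/mol: from 79.9 kcal/mol to 79.5 kcal/mol. Its class, 95 steps computed alike, has a median of -0.6 kcal/mol for that change, with eight of ten from -1.2 kcal/mol to 0.0 kcal/mol: this step lies inside that span. What to allow for on a next step of this class computed alike: 0.6 kcal/mol around the barrier at B3LYP/def2-SVP with the class's median added, as in eight of ten or more of these steps. Left as it stands, this step's 79.9 kcal/mol at B3LYP/def2-SVP lies 0.4 kcal/mol from its barrier at B3LYP-D3(BJ)/def2-SVP; the class's median added gives a sum of 79.3 kcal/mol, 0.2 kcal/mol away: within the allowance. The 95 steps counted include this step.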